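In `CC[C@:7]1(C2CCCC2)[CH2:4][C:8](=O)[O:5]1>>CC[C:7](C1CCCC1)=[O:5].O=[C:8]=[CH2:4]`, two bonds have to break, C4-C7 and O5-C8, and two have to rise to a double bond, C4-C8 and C7-O5. As drawn, from left to right, this step is a [2+2] cycloreversion of a beta-lactone to a ketene and a carbonyl compound.

The reactant, `CC[C@:7]1(C2CCCC2)[CH2:4][C:8](=O)[O:5]1`, holds a four-membered ring whose members run from C7 to C4, on to C8, on to O5 and back to C7. All four ring bonds are drawn as single bonds. Going round the ring, C4-C7 breaks, C4-C8 rises to a double bond, O5-C8 breaks and C7-O5 rises to a double bond. Every ring bond is therefore involved, and the two that break stand opposite each other in the ring. The atoms joined by the two remaining ring bonds leave as pairs: C7 with O5, and C4 with C8.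

The four ring atoms carry quite different groups. C7 is the substituted ring carbon and a stereocentre as drawn: besides C4 and O5, it bears an ethyl group and a cyclopentyl ring. The ethyl group is attached through its methylene carbon, and the cyclopentyl ring through a ring carbon that carries one hydrogen. C4 is a methylene carbon, with two hydrogens and no other substituent. C8 is the carbonyl carbon of the ring, with an oxygen outside the ring attached by a double bond. C8 is thus bonded to two oxygens, that carbonyl oxygen and the ring oxygen O5. O5 has no substituent and is bonded to the ring carbons C7 and C8.

One product is the ketone `CC[C:7](C1CCCC1)=[O:5]`, ethyl cyclopentyl ketone, in which C7 is the carbonyl carbon and O5 the carbonyl oxygen. C7 has three neighbours there and is no longer a stereocentre. The other product is ketene, `O=[C:8]=[CH2:4]`, in which C8 stands between the methylene carbon C4 and the carbonyl oxygen of the reactant, with a double bond to each. Ten carbons enter the step in one molecule and leave as eight in the ketone and two in ketene. No hydrogen changes its carbon, and no atom of the three species bears a formal charge. The ethyl group and the cyclopentyl ring pass unchanged from the reactant into the ketone.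

Counted from the minimum at the reactant end of the path, the energies are electronic, at B3LYP-D3(BJ)/def2-SVP in the gas phase; how far a bond has come is measured by the share made of its change in Wiberg bond order from end to end of the path. This step's barrier is 49.7 kcal/mol and its reaction energy +21.2 kcal/mol. The saddle point in numbers: C4-C7 2.36 Å (bond order 0.32) and O5-C8 1.63 Å (bond order 0.59). There the two breaking bonds have come 56% of their way on the mean; in its class, 143 steps computed alike, the median is 62% and eight of ten lie between 55% and 68%: this step lies at the lower edge of that span, within a point of its end. These steps split at their median reaction energy, +25.4 kcal/mol: the less uphill half has its saddle points at a median of 57%, the other half at 65%: in this class the bonds have come less far at the saddle points of the less uphill steps; this step is of the less uphill half. Its class beside two others computed alike, in the order of their median reaction energies; each gives that median and the median of how far the bonds have come at the saddle points: a 1,3-dipolar cycloaddition of an azomethine imine to an alkene, 120 steps: -37.5 kcal/mol, 31%; a hetero-Diels-Alder reaction of a heterodiene with an alkene, 165 steps: -29.0 kcal/mol, 35%; this step's class, 143 steps: +25.4 kcal/mol, 62%. Eight of ten or more of the steps of this step's class keep within 7 points of its median; allow for as much on a next step of the class; less far the less uphill that next step is.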